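The reactant end of this path holds two partners, and the discussion begins with the atoms each of them contributes. One is the amine borane `[BH3-:5][NH3+:3]`: boron B5 and nitrogen N3 are joined by a single bond, boron carries a formal negative charge and nitrogen a formal positive one, H5 is one of the three hydrogens on B5, and H3 is one of the three hydrogens on N3. The other is `FC(F)(F)c1cccc(C[CH:4]=[O:7])c1`, a benzene ring with a trifluoromethyl group and, in the meta position to it, a methylene group that carries the carbonyl carbon C4. O7 is doubly bonded to C4.

The step drawn here, read from left to right, is a transfer of two hydrogens from an amine borane to a carbonyl group.

On the right-hand side of the drawn step, the former H5 is bonded to C4 and the former H3 to O7, and the two products are `[BH2:5][NH2:3]` and `[OH:7][CH2:4]Cc1cccc(C(F)(F)F)c1`. Two bonds form, H5-C4 and H3-O7. Two bonds break, B5-H5 and H3-N3. C4-O7 drops to a single bond.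

Several matters remain open. Is there one stage on the path, or more than one? Where along the stretch in which the bonds change does the transition state lie? How high is it? And do H3-O7 and H3-N3, the two bonds at H3, change together or one after the other?

Two conventions apply to all that comes next. Energies are given in electronic energy at B3LYP-D3(BJ)/def2-SVP in the gas phase, unless something else is named, and a barrier is counted from the complex of the two partners. By bond order is meant the Wiberg bond order in the IAO basis.

The atoms to watch are H5 and H3, each with the atom that holds it on the left of the drawing and the atom that holds it on the right. In the calculation, at 1% of the stretch of the path in which the bonds change the electronic energy at B3LYP-D3(BJ)/def2-SVP in the gas phase is 2.7 kcal/mol above the complex of the two partners, with H3-O7 at 1.78 Å (bond order 0.07), H5-C4 at 2.03 Å (0.07), H3-N3 at 1.03 Å (0.83), B5-H5 at 1.23 Å (0.89).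

The next matter is the shape of the path as a whole. The path has a single stage.

Attention then turns to the top of the climb. The transition state lies at 44% of the stretch of the path in which the bonds change. Judged by how far the bond changes have come, the transition state is early. The climb to that saddle point comes to a barrier of 7.6 kcal/mol in electronic energy above the complex of the two partners at B3LYP-D3(BJ)/def2-SVP in the gas phase. Beside it stands a barrier of 13.3 kcal/mol in electronic energy above the complex of the two partners at ωB97M-V/def2-TZVP//B3LYP-D3(BJ)/def2-SVP in the gas phase.

Now the two bonds at H3. At the transition state, H3-O7 and H3-N3 are about equally far along. H3-O7 is half changed at 52% of the stretch of the path in which the bonds change. H3-N3 is half changed at 52% of that stretch. Along the path H3-O7 and H3-N3 change together.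

One further place on the path remains to be examined, past the saddle point, with H5 and H3 again the atoms to watch and the same four bonds in view. In the structure found there, at 51% of the stretch of the path in which the bonds change the electronic energy at B3LYP-D3(BJ)/def2-SVP in the gas phase is 6.2 kcal/mol above the complex of the two partners, with H3-O7 at 1.27 Å (bond order 0.40), H5-C4 at 1.27 Å (0.58), H3-N3 at 1.24 Å (0.49), B5-H5 at 1.47 Å (0.36). At 51% of that stretch the path is not yet at its end: the energy there lies 25.6 kcal/mol above the minimum at the product end of the path. The step as a whole has a -19.4 kcal/mol reaction energy in electronic energy between the minima at the two ends of the path at B3LYP-D3(BJ)/def2-SVP in the gas phase.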